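`[cH:4]1[cH:10][n:8][n:6][cH:9][n:3]1.O=C[CH:5]=[CH2:2]>>O=C[C@H:5]1[C@@H:9]2[N:6]=[N:8][C@@H:10]([CH:4]=[N:3]2)[CH2:2]1`

`[cH:4]1[cH:10][n:8][n:6][cH:9][n:3]1.[CH2:2]=[CH2:5]>>[CH:4]1=[N:3][C@@H:9]2[N:6]=[N:8][C@H:10]1[CH2:2][CH2:5]2`

Taken from left to right as drawn, each of the two reactions is a Diels-Alder reaction of an azine with an alkene or allene.

Same in both: the left-hand side holds two molecules, the six-membered ring of C4, C10, N8, N6, C9 and N3 and an alkene partner with the double bond C2-C5. The right-hand side holds one bicyclic molecule with C9 and C10 as its bridgeheads. Three two-atom bridges join those two atoms: N6 and N8, N3 and C4, C5 and C2. Note for later: the right-hand side has two bonds that the left-hand side lacks, C10-C2 and C9-C5. As drawn, no bond breaks outright. C2-C5 drops to a single bond. In the old ring, C10-N8, N6-C9, C4-C10 and C9-N3 each drop to a single bond, while N8-N6 and C4-N3 rise to double bonds. The one changed group sits on C5, directly on an atom whose bonds change. On the left-hand side of the formyl member, the formyl group hangs on alkene carbon C5. On its right-hand side, the group is still on C5, now a bridge atom bonded to C2 and to bridgehead C9, so it stands next to C9. The hydrogen member has a hydrogen atom in that position on each side.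

Which member has the lower, that is the more negative, reaction energy is said only for differences above 1.0 kcal/mol; only the level changes; the reaction energies stay electronic and in the gas phase; either member's reaction energy is a difference between the separate, relaxed molecules of the two sides: right-hand side less left-hand side; at neither level is a structure relaxed again: reactants and products stand as optimised at B3LYP-D3(BJ)/def2-SVP.

The reaction energies at B3LYP-D3(BJ)/def2-SVP are -14.0 kcal/mol (the formyl member) and -18.0 kcal/mol (the hydrogen member); the hydrogen member's reaction energy is the lower of the two, by 4.0 kcal/mol.

The formyl member's reaction energy at B3LYP-D3(BJ)/def2-TZVP amounts to -8.1 kcal/mol, the hydrogen member's to -13.1 kcal/mol; the two differ by 5.0 kcal/mol, with the hydrogen member the lower.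

The difference, the hydrogen member's reaction energy less the formyl member's, is itself a reaction energy: that of a formal exchange, the hydrogen member's reaction run forwards and the formyl member's run backwards.

The formyl member's reaction energy shifts by +5.9 kcal/mol between B3LYP-D3(BJ)/def2-SVP and B3LYP-D3(BJ)/def2-TZVP; the hydrogen member's shifts by +4.9 kcal/mol; with its sign, the difference is -4.0 kcal/mol before and -5.0 kcal/mol after the change, 1.0 kcal/mol apart.

From 277 reactions of this class 319 pairs were formed and counted: by size, reaction energies shift by 5.9 kcal/mol in the median and differences change by 0.6 kcal/mol; eight in ten differences change by no more than 1.2 kcal/mol; 233 pairs can be ranked at B3LYP-D3(BJ)/def2-SVP, and at B3LYP-D3(BJ)/def2-TZVP the ranking is unchanged in 206, reversed in none and lost, as too close, in 27; this pair is one of the pairs counted for the class.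

If a pair is a new one of this class, the difference at B3LYP-D3(BJ)/def2-TZVP can be put equal to the one at B3LYP-D3(BJ)/def2-SVP, a rule that is off by 1.2 kcal/mol or less eight times out of ten; of the 233 ranked pairs the ranking survives in 206; one reaction energy alone shifts by 5.9 kcal/mol in the median, at least double the 0.6 kcal/mol of a difference; the accuracy of either level is not what these counts test.

Carried over unchanged, this pair's difference would be off by 1.0 kcal/mol, within the 1.2 kcal/mol allowed; and the hydrogen member keeps the lower reaction energy from B3LYP-D3(BJ)/def2-SVP to B3LYP-D3(BJ)/def2-TZVP.

How often such an estimate holds was counted on some computed cases of the class; for further cases it may hold less often.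

The reaction energies are better taken from ωB97M-V/def2-TZVP, which on the same geometries gives -17.7 kcal/mol for the formyl member and -21.1 kcal/mol for the hydrogen member.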